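`[Pd+:4]<-1<-2(<-[CH2:1]=[CH:5]2C#N)(<-[P:2](C)(c2ccccc2[P:3]1(C)C)C)[c:6]1cc2c(c(c1)Br)[nH]c(CCCCC)cc2=O>>[Pd+:4]1<-2<-3(<-[c:6]4([CH2:1][C@H:5]1C#N)[cH]2c1c(c(c4)Br)[nH]c(cc1=O)CCCCC)<-[P:3](C)(c1c(cccc1)[P:2]3(C)C)C`

The walk through this structure begins at the free end of the pentyl chain. That chain is bonded to a pyridone ring, which holds a ring nitrogen bearing hydrogen and a ketone carbonyl. The pyridone ring is fused to a benzene ring carrying bromine, and the same benzene ring contains C6, the carbon bonded to Pd4. The alkene C1-C5 also sits on the metal, with a nitrile group on C5. OrbMol v2 (a neural network potential) supplied both energies and geometries. At the start Pd4 bears bis(dimethylphosphino)benzene. An arrow in the drawing shows a ligand atom that lends electrons to the metal, and neighbouring carbons with arrows are held side-on as one unit. The complex is a cation with one charge, treated without a counterion. What happens here is the shift of an aryl carbon from cationic palladium to a bound alkene. As drawn, C6-C1 forms, Pd4-C1 breaks and Pd4-C6 loosens. In the end form, C1 is a methylene group joining C6 and C5, and C5 carries the nitrile and a bond to Pd4, with its configuration drawn.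

The drawing leaves some questions open. Which atoms stand across the metal from one another? At the start C6 stands across Pd4 from P2, at the end C5 from P3, and no rearranged form was computed. Where does the alkene begin, relative to the other ligands? The alkene starts near the plane of the other ligands, so no turn from an upright form is in the barrier. What holds the migrated ring on the metal at the end? At the end the ring that moved is held side-on by Pd4, through C6 and a neighbouring carbon, drawn as two arrows.

The new carbon-carbon bond comes first. At the transition state C6-C1 stands at 2.07 Å; it is 2.73 Å before the step and 1.52 Å after the step. The bonds to the metal follow. Before the step Pd4-C6 is 2.06 Å, at the saddle point 2.13 Å. Pd4-C1 moves from 2.35 Å through 2.32 Å at the saddle point to 2.73 Å. At the transition state Pd4-C5 is 2.15 Å, after the step 2.10 Å. The alkene carbons and the phosphorus atoms complete the picture. C5-C1 is 1.36 Å before the step, 1.43 Å in the transition structure and 1.53 Å after the step. Before the step Pd4-P2 is 2.35 Å, at the transition state 2.29 Å, after the step 2.23 Å. Before the step Pd4-P3 is 2.25 Å, at the transition state 2.29 Å, after the step 2.35 Å.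

OrbMol v2 imitates ωB97M-V/def2-TZVPD, and a small network trained at this level on like steps corrected the electronic energies. The energy profile of the step comes next. Gas-phase electronic energy is meant, measured from the starting form, except where stated. The step requires a climb of 5.5 kcal/mol in electronic energy to the saddle point and 6.9 kcal/mol as the free energy of activation at 298 K and one atmosphere (low modes treated after Grimme). The barrier is that of a single starting conformer. The second minimum sits 27.2 kcal/mol below the first in electronic energy, and the free energy of the step at 298 K comes to -24.7 kcal/mol. The thermal terms stem from the uncorrected potential. The profile also contains 32.7 kcal/mol in electronic energy for the reverse step.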